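Let us begin with what the forecaster could see: the two structures, the bonds that change, the level and the medium. No number of the calculation reached it. We put the drawing on the board: `C1CC1[N+:9](=[CH2:1])[O-:4].C/[CH:8]=[CH:5]/C(F)(F)F>>C[C@@H:8]1[CH2:1][N:9](C2CC2)[O:4][C@H:5]1C(F)(F)F`. The step drawn here, read from left to right, is a 1,3-dipolar cycloaddition of a nitrone to an alkene. Partner A is `[CH2:1]=[N+:9]([O-:4])C1CC1`, which bears C1, O4 and N9, and partner B is `C/[CH:8]=[CH:5]/C(F)(F)F`, which bears C5 and C8. Reading the drawing, we see on partner A the methylene carbon C1 double-bonded to N9, which also carries O4 and the cyclopropyl ring. On partner B the double bond joins C8, with its methyl group, to C5, with its trifluoromethyl group. Two bonds form, C1-C8 and O4-C5, and the product has a five-membered ring holding O4, N9, C1, C8 and C5. C1-N9 drops to a single bond, and so does C8-C5.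

We follow the reasoning from there. The forecaster mistook C1 for the more nucleophilic end of the dipole, which in a nitrone is the oxygen. It thought that the trifluoromethyl group would make the alkene electron-poor, and that charge would flow from C1 toward the alkene. The forecaster expected C1-C8 to be the more developed contact at the saddle point, and it expected O4-C5 to stay noticeably longer. The forecaster argued that a lowered acceptor orbital on the alkene should help the addition along. It also expected the substitution on the alkene and the cyclopropyl ring on nitrogen to add some cost. The forecaster then guessed a single figure for the barrier from those two influences. The forecaster pictured both contacts as partly developed, and it concluded that the transition state would be central.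

We turn to the calculation and stay with the geometry. Its saddle point has a single imaginary frequency of 368i cm-1. Along the path the bonds change in one stage. We look at the carbon-carbon contact there. The optimised structure has C1-C8 measuring 2.12 Å at the transition state. The forecast of 2.15 Å for C1-C8 came out 0.03 Å too long, which counts as a hit. At the oxygen end the calculation finds O4-C5 measuring 2.13 Å. The forecast of 2.40 Å for O4-C5 came out 0.27 Å too long.

Next comes the height of the climb, and for that we fix our convention: energies are given in electronic energy at ωB97M-V/def2-TZVP//B3LYP-D3(BJ)/def2-SVP in the gas phase and a barrier is counted from the separated molecules, unless something else is named. The transition state computed for this step is the exo one; the endo one lies lower in energy. Endo and exo go by the alkene's methyl group here, and not by its trifluoromethyl group. Where does the cost sit at the saddle point? The 18.2 kcal/mol of electronic energy to distort partner A, the 12.4 kcal/mol of electronic energy to distort partner B and the electronic interaction energy of -19.8 kcal/mol between them add up to the barrier of 10.8 kcal/mol in electronic energy above the separated molecules at B3LYP-D3(BJ)/def2-SVP in the gas phase. What do other methods say of the same geometry? Level after level on the same structures (the saddle point and the minima on both sides, from B3LYP-D3(BJ)/def2-SVP), the barrier in electronic energy above the separated molecules in the gas phase reads 10.8 kcal/mol at B3LYP-D3(BJ)/def2-SVP, 18.7 kcal/mol at B3LYP/6-31G(d), 12.1 kcal/mol at M06-2X/6-31G(d), 12.9 kcal/mol at ωB97X-D/def2-SVP and 16.4 kcal/mol at ωB97M-V/def2-TZVP. The blind forecast of 15.5 kcal/mol for the barrier in electronic energy above the separated molecules at ωB97M-V/def2-TZVP//B3LYP-D3(BJ)/def2-SVP in the gas phase came out 0.9 kcal/mol too low, which counts as a hit.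

That leaves the look of the saddle point, and we need a yardstick for it. By bond order is meant the Wiberg bond order in the IAO basis, by charge the IAO charge, at B3LYP-D3(BJ)/def2-SVP. The two forming bonds carry a C1-C8 bond order of 0.43 at the transition state and an O4-C5 bond order of 0.33. The drawn double bonds stand at a C1-N9 bond order of 1.34 and a C8-C5 bond order of 1.47. How far have the forming bonds come on their way to the product? C1-C8 has made 44% of its change in bond order, and O4-C5 has made 34% of its change in bond order. The two forming bonds have made 39% of their change in bond order on average. The blind forecast that the transition state would be central does not hold: this is an early transition state.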